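All the forecaster could see was the reaction `CC(C)(C)[C:3]1=[C:7](C(F)(F)F)[O:1][C:4](=[O:5])[C:9]1=[O:10]>>CC(C)(C)[C:3]([C:7](C(F)(F)F)=[O:1])=[C:9]=[O:10].[C-:4]#[O+:5]` with its list of bonds that change; it saw no energy, no length and no bond order. The step drawn here, read from left to right, is a loss of carbon monoxide from a furan-2,3-dione to an alpha-oxoketene.

The reactant is a five-membered ring. Going round it from the oxygen, O1 is bonded to C4 and C7, C4 carries the carbonyl oxygen O5 and is bonded to C9, C9 carries O10 and is bonded to C3, and C3 is double-bonded to C7. The tert-butyl group stands on C3 and the trifluoromethyl group on C7. Two ring bonds break, O1-C4 and C4-C9, and C4 leaves with O5 as carbon monoxide. O1-C7 rises to a double bond, C9-C3 rises to a double bond, C4-O5 rises to a triple bond, and C3-C7 drops to a single bond. What stays behind is an open chain with a trifluoromethyl ketone on C3 and a ketene end at C9 and O10. A chemist looking at that drawing has three questions: how long the two breaking bonds get, where on the path the saddle point sits, and how high the barrier is.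

The forecaster reasoned that the trifluoromethyl group on C7 would pull density from O1 and weaken O1-C4. It expected that bond to be considerably stretched at the transition state. It expected C4-C9 to stretch less. The forecaster judged the barrier from that same pull and from the dione ring itself. The forecaster judged that both ring bonds would be partly broken and that the ketene would only have begun to form. It concluded that the transition state should stand in the middle of the path.

Now to the computed path, beginning with the bond to the ring oxygen. The calculation carries it from O1-C4 measuring 1.38 Å at the reactant end of the path to O1-C4 measuring 2.10 Å at the transition state. The forecast of 2.05 Å for O1-C4 came out 0.05 Å too short, which counts as a hit. The other ring bond of the departing carbon goes from C4-C9 measuring 1.55 Å at the reactant end of the path to C4-C9 measuring 2.06 Å at the transition state. The forecast of 1.75 Å for C4-C9 came out 0.31 Å too short.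

Bond orders come next, and the bond orders are of Wiberg's kind, in the IAO basis and the charges are IAO charges, at B3LYP-D3(BJ)/def2-SVP. The two ring bonds stand at a bond order of 0.21 for O1-C4 at the transition state and a bond order of 0.37 for C4-C9. The departing unit has a bond order of 2.42 for C4-O5. Along the remaining chain the saddle point has a bond order of 1.61 for O1-C7, a bond order of 1.41 for C9-C3 and a bond order of 1.22 for C3-C7. The ketene carbonyl shows a bond order of 1.94 for C9-O10. On C4 the calculation has 0.47 e on C4 at the reactant end of the path against 0.28 e on C4 at the transition state. On C9 the same two points give 0.30 e on C9 at the reactant end of the path and 0.42 e on C9 at the transition state.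

How far have the breaking bonds come? O1-C4 has covered 79% of the way to its product bond order, and C4-C9 has covered 58% of the way to its product bond order. The two breaking bonds have made 69% of their change in bond order on average, with a synchronicity of 0.85 at the transition state. Along the path O1-C4 changes before C4-C9, and the path has a single stage. The blind forecast that the transition state would be central does not hold: this is a late transition state.

That leaves the energy. What follows is electronic energy at PBE0-D3(BJ)/def2-TZVP on geometries from B3LYP-D3(BJ)/def2-SVP in the gas phase wherever nothing else is named, with each barrier counted from the minimum at the reactant end of the path. The fragmentation as a whole comes to a 21.0 kcal/mol reaction energy in electronic energy between the minima at the two ends of the path at PBE0-D3(BJ)/def2-TZVP//B3LYP-D3(BJ)/def2-SVP in the gas phase. Solvent is the next question, starting with toluene: going from the gas phase to the SMD (solvation model based on density) continuum model of toluene at B3LYP-D3(BJ)/def2-SVP, in electronic energy, raises the barrier, counted from the reactant at its lowest located minimum, by 1.9 kcal/mol. For acetonitrile, going from the gas phase to the SMD (solvation model based on density) continuum model of acetonitrile at B3LYP-D3(BJ)/def2-SVP, in electronic energy, raises the barrier, counted from the reactant at its lowest located minimum, by 3.2 kcal/mol. Across the functionals and basis sets, the barrier in electronic energy above the minimum at the reactant end of the path in the gas phase, always with the saddle point and the minima on both sides as optimised at B3LYP-D3(BJ)/def2-SVP, comes to 34.4 kcal/mol at B3LYP-D3(BJ)/def2-SVP, 30.2 kcal/mol at B3LYP-D3(BJ)/def2-TZVP, 35.7 kcal/mol at M06-2X/6-31G(d), 33.7 kcal/mol at M06-2X/def2-TZVP and 37.7 kcal/mol at PBE0-D3(BJ)/def2-TZVP. The blind forecast of 30.0 kcal/mol for the barrier in electronic energy above the minimum at the reactant end of the path at PBE0-D3(BJ)/def2-TZVP//B3LYP-D3(BJ)/def2-SVP in the gas phase came out 7.7 kcal/mol too low. With the geometries unchanged, a better level, ωB97M-V/def2-TZVP, gives this step a barrier of 33.5 kcal/mol and a reaction energy of +10.9 kcal/mol.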